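`C/[N+:2]([CH2-:4])=[CH:1]/C#N.CC(C)(C)[C:7]#[CH:6]`

Given that C1-C6 and C4-C7 have to be made, which bonds does `C/[N+:2]([CH2-:4])=[CH:1]/C#N.CC(C)(C)[C:7]#[CH:6]>>CC(C)(C)[C:7]1=[CH:6][C@H:1](C#N)[N:2](C)[CH2:4]1` make and break, and what does each molecule bring to them? The step drawn here, read from left to right, is a 1,3-dipolar cycloaddition of an azomethine ylide to an alkyne.

C1-C6 and C4-C7 are the two new single bonds on the product side. No pair of atoms bonded on the left stands apart on the right, and none of the drawn links breaks outright. The ylide is neutral overall but carries two formal charges: N2 has the positive charge and C4, a methylene end, has the negative one. N2 also bears a methyl group and is double-bonded to C1, which carries one hydrogen and a cyano group. The other partner is a terminal alkyne, in which C6 bears one hydrogen and C7 bears a tert-butyl group. On the right, both formal charges are gone. The product is a five-membered ring of four carbons and one nitrogen. C6-C7 drops to a double bond, and the carbon-nitrogen double bond of the ylide appears as a single bond. C1 is a stereocentre, drawn as one enantiomer, with hydrogen, the cyano group, N2 and C6 around it. C4 is a ring methylene group between N2 and C7.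

Reaction energies are differences between the separate, relaxed molecules of the two sides; the energies are electronic, in the gas phase; both levels are run on one set of geometries, from B3LYP-D3(BJ)/def2-SVP. At M06-2X/def2-TZVP this step's reaction energy is -71.2 kcal/mol; at ωB97M-V/def2-TZVP it is -76.5 kcal/mol; that is a shift of -5.3 kcal/mol. Over 482 counted steps of this class, the median shift is -5.5 kcal/mol and eight of ten fall between -6.7 kcal/mol and -4.3 kcal/mol; this step is among those counted and lies inside that span. As to a further step of the class, the estimate of the reaction energy at ωB97M-V/def2-TZVP is the value at M06-2X/def2-TZVP less 5.5 kcal/mol; the margin is 1.2 kcal/mol (how far the span above reaches from its median); such a margin covers the move from one level to the other and says nothing of the error left at the second. On this step: -71.2 kcal/mol less 5.5 kcal/mol gives -76.7 kcal/mol, where ωB97M-V/def2-TZVP gives -76.5 kcal/mol; 0.2 kcal/mol apart, inside the margin.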